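Read from the drawing, the groups on or next to the reacting atoms are a sulfonium sulfur, a carbanionic methylene end and a methoxy-substituted aryl ring: `COc1cccc([CH2:5][CH2:8][S@+:7](C)[CH2-:1])c1>>C[S:7][CH3:1].COc1cccc([CH:5]=[CH2:8])c1`. The step drawn here, read from left to right, is an alpha',beta elimination of a free sulfonium ylide over five centres, the ylide carbon taking the beta hydrogen, giving an alkene and a sulfide.

The reactant `[CH2-:1][S@@+:7](C)[CH2:8][CH2:5]c1cccc(OC)c1` is neutral overall: S7 bears the formal positive charge, C1 bears the formal negative charge, and the two atoms are directly bonded. S7 carries three carbons: C1, a methyl group and C8. C8 is a methylene carbon that links S7 to C5. C5 is a second methylene carbon, and it bears the aryl ring as well as H5, one of its two hydrogens. The ring has its methoxy group meta to the carbon that bears C5. C1 and H5 are linked through S7, C8 and C5. In the step the H5-C1 bond forms, the H5-C5 bond breaks and the C8-S7 bond breaks, while C5-C8 rises to a double bond. The products are dimethyl sulfide `C[S:7][CH3:1]`, in which C1 is now a methyl carbon on neutral S7, and the alkene `[CH2:8]=[CH:5]c1cccc(OC)c1`, in which the new double bond joins C5, holding the aryl ring, to the terminal methylene C8.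

One level throughout, B3LYP-D3(BJ)/def2-SVP, geometries and harmonic frequencies included; 298.15 K, an ideal gas at 1 atm; in this class one molecule passes through the saddle point; each barrier is taken from the reactant at its lowest located minimum. From electronic to Gibbs free energy a barrier adds three changes: zero-point energy, thermal enthalpy, and entropy times minus the temperature. This step's correction, -2.3 kcal/mol, is the barrier in free energy, 7.2 kcal/mol, less the electronic barrier, 9.5 kcal/mol. With 62 of the class's steps counted the median correction is -1.9 kcal/mol; four in five range from -2.4 kcal/mol to -1.3 kcal/mol; the step told here lies inside that range. On a further step of the class take 1.9 kcal/mol off the electronic barrier and keep a margin of 0.6 kcal/mol: that held in at least four of five counted steps. Tried on this step: 9.5 kcal/mol with 1.9 kcal/mol taken off comes to 7.6 kcal/mol; the calculation gives 7.2 kcal/mol: 0.4 kcal/mol off, inside the margin. This step's electronic barrier is better taken from ωB97M-V/def2-TZVP, which on the same geometries gives 16.8 kcal/mol.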